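`C[Si](C)(C)C/[C:3](=[N:2]\C)[C:1](C)=[N+:8]=[N-:7]`

The bonds to be made and broken are those among the labelled atoms N2, C3, C1, N8 and N7 of `C[Si](C)(C)C/[C:3](=[N:2]\C)[C:1](C)=[N+:8]=[N-:7]>>C[Si](C)(C)C[c:3]1[n:2](C)[n:7][n:8][c:1]1C`. As drawn, from left to right, this step is a ring closure of an alpha-diazoimine to a 1,2,3-triazole.

The reactant is an open chain with two functional groups joined through C3-C1. On one side of that bond, C3 is double-bonded to the imine nitrogen N2. On the other side, C1 is the carbon of the diazo group, in which N8 bears the formal positive charge and the terminal N7 the formal negative charge. The product is one neutral molecule with no formal charges, and its five-membered ring is made of three adjacent nitrogen atoms and two adjacent carbon atoms. The new bond is N2-N7, which joins the imine nitrogen to the terminal diazo nitrogen and closes the ring. The drawing marks no bond as broken, and every atom of the reactant stays attached to its former partners. Written with localised bonds, the product shows the imine link changed: N2-C3 drops to a single bond. In the same drawing, C3-C1 rises to a double bond and C1-N8 drops to a single bond. N2 carries a methyl group and becomes the ring nitrogen that bears a substituent. C1 carries a methyl group, and C3 carries a trimethylsilylmethyl group, with a methylene carbon between C3 and the silicon. N7 and N8 carry no substituent on either side.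

The geometries, the harmonic frequencies and the energies all come from one level, B3LYP-D3(BJ)/def2-SVP in the gas phase; the class is one in which one molecule becomes another; a reaction energy here is the product side's energy less the reactant side's, taken between the reactant and the product, each at its lowest located minimum. A correction of +1.8 kcal/mol leads from this step's reaction energy of -24.6 kcal/mol in electronic energy to -22.8 kcal/mol with zero-point energy. Zero-point energy is what vibrations hold even at absolute zero; no molecule is gained or lost here, so the correction reflects stiffer or softer vibrations, not more or fewer of them. Across all classes, over 14,077 computed steps in which one molecule becomes another (none larger than 26 non-hydrogen atoms), the median correction is 0.0 kcal/mol, four in five from -0.9 kcal/mol to +1.8 kcal/mol; where no class is known, nothing is added to the electronic reaction energy; keep a margin of 1.8 kcal/mol. The 92 steps counted for this class have their median correction at +2.1 kcal/mol, and four in five of the corrections lie between +1.8 kcal/mol and +2.5 kcal/mol; the step told here stands at the lower end of that range. Knowing the class sharpens the estimate: add 2.1 kcal/mol to the electronic reaction energy of a further step to reach the one with zero-point energy, margin 0.4 kcal/mol, as far as that range reaches from the median; a margin here is on the correction alone, not on the reaction energy's own accuracy. Worked on this step, the rule by the count of molecules keeps -24.6 kcal/mol; computed: -22.8 kcal/mol; 1.8 kcal/mol apart, inside the count's margin of 1.8 kcal/mol. The class's rule yields -24.6 kcal/mol plus 2.1 kcal/mol, that is -22.5 kcal/mol, and leaves 0.3 kcal/mol to the computed -22.8 kcal/mol: inside the class's margin of 0.4 kcal/mol; on this step the class's rule is the closer of the two.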